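The formyl member: `C[C@@H:1]([C:8](C=O)=[O:7])[Si:4](C)(C)C>>C/[CH:1]=[C:8](\C=O)[O:7][Si:4](C)(C)C`. The cyanomethyl member: `C[C@H:1]([C:8](CC#N)=[O:7])[Si:4](C)(C)C>>C/[CH:1]=[C:8](\CC#N)[O:7][Si:4](C)(C)C`.

The two reactions shown share their class: either one, taken from left to right as drawn, is a 1,3-shift of a silyl group from carbon to oxygen.

One change separates the two structures: the group on C8 is a formyl group in the formyl member and a cyanomethyl group in the cyanomethyl member. In both members the left-hand side is a ketone: C8 is the carbonyl carbon, double-bonded to O7 and single-bonded to C1, and C1 carries a methyl group, a hydrogen and the trimethylsilyl group, attached through Si4. The right-hand side is a silyl enol ether, with the trimethylsilyl group on O7. Si4-O7 forms, a bond the left-hand side does not have. Si4-C1 breaks. C1-C8 rises to a double bond, and C8-O7 drops to a single bond. Now the position of the varied group. C8 is itself an atom whose bonds change, and the group sits directly on it on both sides, one bond from C1 and from O7. In the formyl member the formyl carbon is the atom bonded to C8. In the cyanomethyl member a methylene carbon is bonded to C8, and the cyano group stands further off, on that methylene.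

Lower means more negative or less positive, and a lower member is named only where the two differ by more than 1.0 kcal/mol; the reaction energies compared come from the single level B3LYP-D3(BJ)/def2-SVP, for the gas phase; right-hand side less left-hand side, taken between the reactant and the product, each at its lowest located minimum: that is either member's reaction energy; the same structures, optimised at B3LYP-D3(BJ)/def2-SVP, are used for both kinds of energy, and the harmonic frequencies come from that level; each free energy is that of ideal gases at 1 atm and 298.15 K. In electronic energy, -15.7 kcal/mol is computed as the reaction energy of the formyl member, -9.4 kcal/mol as that of the cyanomethyl member: a difference of 6.3 kcal/mol, and the formyl member lies lower. The reaction energies in free energy are -16.2 kcal/mol (the formyl member) and -10.6 kcal/mol (the cyanomethyl member); the difference comes to 5.6 kcal/mol, and the lower value belongs to the formyl member. The difference, the cyanomethyl member's reaction energy less the formyl member's, is itself a reaction energy: that of a formal exchange, the cyanomethyl member's reaction run forwards and the formyl member's run backwards. Between electronic energy and free energy the shifts in reaction energy are -0.5 kcal/mol for the formyl member, -1.2 kcal/mol for the cyanomethyl member; the difference between the two changes by 0.7 kcal/mol, from +6.3 kcal/mol to +5.6 kcal/mol. For this class the count runs over 196 pairs, which draw on 185 reactions: one reaction energy shifts by 0.5 kcal/mol and a pair's difference by 0.6 kcal/mol (median sizes); in eight pairs out of ten the difference changes by 1.2 kcal/mol at most; a lower member is named in electronic energy in 145 pairs; in free energy that member stays lower in 136, gives way in none, and the call is too close in 9; the pairs counted for the class include this pair. In the case of one more pair from this class, take the difference as it stands in electronic energy and use that value in free energy: eight pairs out of ten stay within 1.2 kcal/mol; in 136 of the 145 ranked pairs the lower member stays the same; here the difference is no steadier than a single reaction energy, whose median shift is 0.5 kcal/mol against 0.6 kcal/mol; what is measured is the change of the kind of energy, not the error of the harmonic treatment. Carried over unchanged, this pair's difference would be off by 0.7 kcal/mol, within the 1.2 kcal/mol allowed; and the formyl member keeps the lower reaction energy from electronic energy to free energy.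

How often such an estimate holds was counted on some computed cases of the class; for further cases it may hold less often.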